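Which groups sit on or next to the reacting atoms in `Br/[CH:8]=[CH:3]/[CH2:1][N:7]=[N+:4]=[N-:2]>>Br[C@@H:8]([N:2]=[N+:4]=[N-:7])[CH:3]=[CH2:1]`? C8 bears the bromine and one hydrogen, and a double bond joins it to C3. C3 bears one hydrogen and links that double bond to C1, a methylene carbon. The remaining bond of C1 goes to N7, the azide nitrogen attached to carbon. The azide is a chain of three nitrogens, N7, N4 and N2, with the formal positive charge on the middle atom N4 and the formal negative charge on the free end N2. The double bond is drawn trans: the bromine on C8 stands across from C1 on C3.

The step drawn here, read from left to right, is a [3,3]-sigmatropic shift of an allylic azide (Winstein rearrangement).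

Which bonds change between these atoms? At one end of the three-carbon unit, N2-C8 forms, joining the free end of the azide to the carbon that bears the bromine. At the other end, N7-C1 breaks. Between them, C1-C3 rises to a double bond and C3-C8 drops to a single bond.

What becomes of the azide chain? Its three nitrogens stay linked in the same sequence, and it is drawn with two double bonds on both sides, with N4 still positive. The two ends trade roles: N2 is now the nitrogen attached to carbon, and N7 is the free end with the formal negative charge.

What is new in the product? C8 is a stereocentre, drawn with one defined configuration, and it bears the bromine and the azide on the same carbon. C1 is a terminal methylene carbon.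

Both barriers are electronic energies in the gas phase, counted from the reactant at its lowest located minimum, on geometries from B3LYP-D3(BJ)/def2-SVP. The barrier of this step: 27.6 kcal/mol at B3LYP-D3(BJ)/def2-SVP; 29.9 kcal/mol at ωB97M-V/def2-TZVP; the move, +2.3 kcal/mol. Its class, 46 steps computed alike, has a median of +2.6 kcal/mol for that change, with eight of ten from +2.3 kcal/mol to +3.3 kcal/mol: this step lies at the lower edge of that span. A next step of this class computed alike: its barrier at B3LYP-D3(BJ)/def2-SVP plus the class's median, give or take 0.7 kcal/mol, is what to expect at ωB97M-V/def2-TZVP: it held in eight of ten or more of these steps. For this step too the sum came within the allowance: 30.2 kcal/mol, 0.3 kcal/mol from its barrier at ωB97M-V/def2-TZVP; without the median added the miss is 2.3 kcal/mol; this step is one of the 46 steps counted.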